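I begin with what the forecaster could see: the two reactants, the product, the list of bonds that change, and the method. It saw no energy, no length, no bond order. I put myself in the same position and read the drawings.

The reactants are `C=[C:5]=[CH:1]C` and `C[C:8](N)=[O:4]`. The product is `C=[C:5]1[C:8](C)(N)[O:4][CH:1]1C`. C5 is the middle carbon of the cumulated pair of double bonds. C1 is its neighbour, and C1 carries a methyl group. C8 is the carbonyl carbon, with a methyl group and an amino group on it. O4 is the carbonyl oxygen. Two new bonds are needed. C8-C5 forms. O4-C1 forms. C1-C5 drops to a single bond. C8-O4 drops to a single bond. The four reacting atoms make a ring of four, and the untouched methylene group stays outside that ring.

Now the forecast. The forecaster reasoned that the nitrogen lone pair feeds electron density into the carbonyl group and makes C8 a reluctant electrophile. It reasoned that a four-membered closure would give poor orbital overlap. The barrier was therefore expected to stand above the range of ordinary cycloadditions. The forecaster thought that bonding at C5 would spread the developing charge or spin over the neighbouring carbons in an allyl-like fashion. The carbon-carbon bond should on that reasoning be the more developed one at the saddle point. The forecaster argued that the methyl group on C1 would get in the oxygen's way, so the carbon-oxygen contact was expected to be the longer one. The forecaster judged that the ring closure would release scarcely any energy, and it concluded that the transition state would be central.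

I turn to the geometry of the saddle point. The calculation gives lengths of 2.09 Å for C8-C5 and 1.96 Å for O4-C1 at the transition state. For what follows I need a convention: the bond orders are of Wiberg's kind, in the IAO basis and the charges are IAO charges, at B3LYP-D3(BJ)/def2-SVP on the data set's geometries. The calculation gives a bond order of 0.33 for C8-C5 at the transition state and a bond order of 0.35 for O4-C1. On how the two compare: O4-C1 and C8-C5 are about equally far along at the transition state. On their mean share: the two forming bonds have made 36% of their change in bond order on average at the transition state. The two old double bonds show a bond order of 1.27 for C1-C5 and a bond order of 1.18 for C8-O4.

Next I ask how high. The convention for energies comes here: unless something else is named, an energy here is an electronic energy at B3LYP-D3/TZVP in the gas phase, and a barrier is counted from the separate reactants, each as the data set optimised it on its own. The energies are the RGD1 data set's own, at B3LYP-D3/TZVP; the set assigned the saddle point to this reaction with a trained classifier and reports no path followed from it at a DFT level; bond orders and charges are ours, at B3LYP-D3(BJ)/def2-SVP on the data set's geometries. The calculation gives a 61.0 kcal/mol barrier in electronic energy at B3LYP-D3/TZVP in the gas phase (above the separate reactants, each as the data set optimised it on its own). For the balance of the two sides it gives a reaction energy of 3.8 kcal/mol in electronic energy at B3LYP-D3/TZVP in the gas phase (between the molecules of the two sides, each as the data set optimised it on its own). For the way back it gives a reverse barrier of 57.2 kcal/mol in electronic energy at B3LYP-D3/TZVP in the gas phase (above the product as the data set optimised it on its own).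

Now the verdicts, one guess at a time. On the carbon-carbon distance: the blind forecast of 2.00 Å for C8-C5 at the transition state came out 0.09 Å too short, which counts as a hit. On the carbon-oxygen distance: the forecast of 2.45 Å for O4-C1 came out 0.49 Å too long. On the position of the saddle point: the blind forecast that the transition state would be central does not hold: this is an early transition state. On the height: the blind forecast of 41.0 kcal/mol for the barrier in electronic energy at B3LYP-D3/TZVP in the gas phase (above the separate reactants, each as the data set optimised it on its own) came out 20.0 kcal/mol too low.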